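Which bonds change in this step, and how high is its barrier? Drawn with labels, the reaction `CC(=O)OC[C:1](=[CH2:7])[CH2:3][N+:6](C)(C)[O-:8]>>CC(=O)OC[C:1]([CH2:7][O:8][N:6](C)C)=[CH2:3]` has two methyl groups and the oxygen O8 on N6, a methylene C3 between N6 and C1, and a terminal methylene C7 double-bonded to C1. As drawn, from left to right, this step is a [2,3]-Meisenheimer rearrangement of an allylic amine oxide. C1 carries one further substituent, a methylene bearing the acetate ester. N6 has a formal positive charge and O8 a formal negative charge, and N6 is bonded to four atoms: O8, C3 and the two methyl carbons. O8 and C7 stand at the two ends of the chain O8, N6, C3, C1, C7. The bond C7-O8 forms and the bond C3-N6 breaks. C1-C3 rises to a double bond, and C7-C1 drops to a single bond. In the product `[CH2:3]=[C:1](COC(C)=O)[CH2:7][O:8][N:6](C)C`, C7 is a methylene bonded to C1 and O8, C3 is a terminal methylene, and N6 is neutral, with O8 and the two methyl groups as its three substituents. In the steps of this class one molecule passes through the saddle point; either barrier is a height above the reactant at its lowest located minimum; energies, harmonic frequencies and geometries are from B3LYP-D3(BJ)/def2-SVP, gas phase. A barrier with zero-point energy is the electronic barrier plus the change in the energy that vibrations retain at absolute zero. For this step the calculation gives 13.8 kcal/mol in electronic energy and 12.2 kcal/mol with zero-point energy: its correction is -1.6 kcal/mol. In the 91 steps counted for this class the median correction is -1.5 kcal/mol, four in five from -1.9 kcal/mol to -0.9 kcal/mol; this step's correction lies inside that range. Take 1.5 kcal/mol off a further step's electronic barrier to estimate its barrier with zero-point energy; of the class's counted steps at least four in five lay within the margin, 0.6 kcal/mol. Tried on this step: 13.8 kcal/mol with 1.5 kcal/mol taken off comes to 12.3 kcal/mol; the calculation gives 12.2 kcal/mol: 0.1 kcal/mol off, inside the margin. With the geometries unchanged, a better level, ωB97M-V/def2-TZVP, gives this step an electronic barrier of 24.7 kcal/mol.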